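The question is how high the barrier of the step `[CH:2]#[N+:8][S-:9].C[C:6](C)=[CH:3]c1cccnc1>>C[C:6]1(C)[CH:2]=[N:8][S:9][C@@H:3]1c1cccnc1` stands and what its transition state looks like. The forecaster could see the structures, the bonds that change, the level and the medium, and it could see no number of the calculation.

As drawn, from left to right, this step is a 1,3-dipolar cycloaddition of a nitrile sulfide to an alkene.

Partner A is `[CH:2]#[N+:8][S-:9]`, which bears C2, N8 and S9, and partner B is `C[C:6](C)=[CH:3]c1cccnc1`, which bears C3 and C6. In the drawing, C2 holds one hydrogen and a triple bond to N8, N8 bears the formal positive charge, and S9 bears the formal negative charge. On the other side, C6 carries two methyl groups, while C3 carries one hydrogen and a pyridine ring. C2-C6 forms and S9-C3 forms in the same step, and C6-C3 drops to a single bond. The triple bond C2-N8 is drawn as a double bond in the product. The product is drawn with a five-membered ring.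

The forecaster reasoned that partner A would be a reactive, weakly bound dipole. It expected a small intrinsic barrier from this. It expected the two methyl groups on C6 to encumber the new bond to that carbon. The forecaster reasoned that the pyridine ring on C3 would have to rotate somewhat out of conjugation. Both effects should add to the barrier. The forecaster inferred a figure for the barrier from these opposing effects.

The forecaster reasoned that sulfur would form long bonds because it is a large atom. It expected the forming S9-C3 distance at the transition state to stand noticeably longer than the forming C2-C6 distance. The forecaster guessed a value for each of the two distances. The forecaster assumed a strongly exothermic ring closure and a reactive dipole. These should bring the transition state before much geometric reorganisation, and it should lie early.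

Now to the calculation, beginning with the shape of the path: along the path the bonds change in one stage. The next matter is the height of the climb. For the energies, what follows is electronic energy at ωB97M-V/def2-TZVP on geometries from B3LYP-D3(BJ)/def2-SVP in the gas phase wherever nothing else is named, with each barrier counted from the separated molecules. The geometry functional on its own yields a barrier in electronic energy above the separated molecules at B3LYP-D3(BJ)/def2-SVP in the gas phase that comes to 6.2 kcal/mol. The answer to the first half of the question is a barrier in electronic energy above the separated molecules at ωB97M-V/def2-TZVP//B3LYP-D3(BJ)/def2-SVP in the gas phase that comes to 12.0 kcal/mol. The blind forecast of 14.0 kcal/mol for the barrier in electronic energy above the separated molecules at ωB97M-V/def2-TZVP//B3LYP-D3(BJ)/def2-SVP in the gas phase lies 2.0 kcal/mol over the calculated value and counts as a hit.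

Over the whole step the calculation returns a reaction energy of -51.4 kcal/mol in electronic energy between the separate, relaxed molecules of the two sides at ωB97M-V/def2-TZVP//B3LYP-D3(BJ)/def2-SVP in the gas phase.

What makes up the climb? To reach the transition state the two partners must deform, and the electronic distortion energy of partner B at B3LYP-D3(BJ)/def2-SVP in the gas phase, 7.7 kcal/mol, is smaller than that of partner A, 13.3 kcal/mol. Against this cost stands an electronic interaction energy of -14.7 kcal/mol between the two distorted partners at the transition state at B3LYP-D3(BJ)/def2-SVP in the gas phase.

The frontier orbitals come next. Partner A has the HOMO of partner A at -6.3 eV at B3LYP-D3(BJ)/def2-SVP and the LUMO of partner A at -0.7 eV at B3LYP-D3(BJ)/def2-SVP. Partner B has the HOMO of partner B at -6.3 eV at B3LYP-D3(BJ)/def2-SVP and the LUMO of partner B at -1.0 eV at B3LYP-D3(BJ)/def2-SVP. Across the two partners, the gap from the HOMO of partner A to the LUMO of partner B at B3LYP-D3(BJ)/def2-SVP, 5.2 eV, is smaller than the gap from the HOMO of partner B to the LUMO of partner A at B3LYP-D3(BJ)/def2-SVP, 5.6 eV.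

The second half of the question concerns the structure at the saddle point, and the carbon-carbon contact is the one to take up now. The path reaches C2-C6 at 1.52 Å at the product end of the path. The calculation places C2-C6 at 2.19 Å at the transition state. The forecast of 2.30 Å for C2-C6 is 0.11 Å longer than the calculated value and counts as a hit.

The sulfur-carbon contact is next. Here the path reaches S9-C3 at 1.86 Å at the product end of the path. The optimised structure places S9-C3 at 2.95 Å at the transition state. The forecast of 2.55 Å for S9-C3 is 0.40 Å shorter than the calculated value.

Which way has charge moved by that point? On the scheme used, charges are IAO charges and bond orders are Wiberg bond orders in the IAO basis, at B3LYP-D3(BJ)/def2-SVP. The charge on S9 runs from -0.10 e on S9 at the reactant end of the path to 0.00 e on S9 at the transition state. The charge on C3 runs from -0.18 e on C3 at the reactant end of the path to -0.14 e on C3 at the transition state. Between the molecules, partner A has taken up 0.04 e of charge at the transition state, and partner B has given up 0.04 e of charge at the transition state.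

How far have the bonds come? The two forming bonds carry a C2-C6 bond order of 0.29 at the transition state and an S9-C3 bond order of 0.20. The two remaining bonds on the list carry a C2-N8 bond order of 2.22 and a C6-C3 bond order of 1.53. In terms of progress, C2-C6 stands at 30% of its change in bond order, and S9-C3 stands at 21% of its change in bond order. The two forming bonds have made 26% of their change in bond order on average. On the position of the saddle point along the path, the blind forecast that the transition state would be early holds: this is an early transition state.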